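A methyl group, an oxygen and a two-carbon chain stand on the sulfur of the reactant, and the other end of that chain carries a fluorinated phenyl ring: `C[S@:7](=[O:6])[CH2:8][CH2:9]c1cccc(F)c1>>C[S:7][OH:6].Fc1cccc([CH:9]=[CH2:8])c1`. The step drawn here, read from left to right, is a sulfoxide syn elimination.

What stands at each reacting atom? The sulfur S7 is a stereocentre, drawn with its methyl group, the doubly bonded oxygen O6 and the chain carbon C8. C8 is a methylene carbon between S7 and C9. C9 is a benzylic methylene carbon, joined to C8 and to the ring, and one of its two hydrogens is called H9 here. On the ring, the fluorine stands meta to C9. O6 bears no hydrogen in the reactant.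

Does anything else take part? The left side holds a single molecule, so the carbon that gives up H9 and the oxygen that receives it belong to the same species.

Which bonds are lost and which are made? Two bonds break and one forms. C8-S7 breaks, and this parts the sulfur fragment from the two-carbon chain. H9-C9 breaks as well, and H9-O6 forms, so the hydrogen passes from the benzylic carbon to the sulfoxide oxygen.

What is new in the two products? C9-C8 rises to a double bond in `[CH2:8]=[CH:9]c1cccc(F)c1`, a fluorostyrene with a methylene end at C8. S7-O6 drops to a single bond, and the sulfur fragment leaves as `CSO`, methanesulfenic acid, with a new hydroxyl group on sulfur.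

Both barriers are electronic energies in the gas phase, counted from the reactant at its lowest located minimum, on geometries from B3LYP-D3(BJ)/def2-SVP. At B3LYP-D3(BJ)/def2-SVP this step's barrier is 23.3 kcal/mol, at ωB97M-V/def2-TZVP 34.1 kcal/mol: a move by +10.8 kcal/mol. Of its class 48 steps are computed alike: for them that move has a median of +12.1 kcal/mol, and eight of ten lie between +10.3 kcal/mol and +13.9 kcal/mol: this step lies inside that span. Add the class's median to a barrier at B3LYP-D3(BJ)/def2-SVP: in eight of ten or more of these steps the sum lay within 1.8 kcal/mol of the barrier at ωB97M-V/def2-TZVP; on a next step of the class allow for as much. For this step too the sum came within the allowance: 35.4 kcal/mol, 1.3 kcal/mol from its barrier at ωB97M-V/def2-TZVP; without the median added the miss is 10.8 kcal/mol; this step is one of the 48 steps counted.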